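`N#C[C:4]#[N+:1][O-:8].COC(=O)[C:7](Br)=[CH2:3]`

The bonds change in a ring of five atoms: C4, N1 and O8 from one molecule, C7 and C3 from the other. With those atoms labelled, the whole reaction reads `N#C[C:4]#[N+:1][O-:8].COC(=O)[C:7](Br)=[CH2:3]>>COC(=O)[C@:7]1(Br)[C:4](C#N)=[N:1][O:8][CH2:3]1`.

Take the small molecule, `N#C[C:4]#[N+:1][O-:8]`. It is an open chain. A cyano group sits on C4, C4 is triply bonded to N1, and N1 carries O8. As drawn, N1 has a formal plus charge and O8 a formal minus charge. The two ends that react are C4 and O8, and the cyano group stands directly on one of them.

The other molecule, `[CH2:3]=[C:7](Br)C(=O)OC`, is the methyl ester of an acrylic acid that carries a bromine. Its carbon-carbon double bond runs between C7 and C3. C7 holds the bromine and the ester group. C3 is a plain methylene end with two hydrogens.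

Now the bonds. C4-C7 forms, joining the carbon end of the chain to the carbon with the bromine and the ester. O8-C3 forms, joining the oxygen end to the methylene. C4-N1 drops to a double bond, and C7-C3 drops to a single bond. Every atom of the two molecules ends up in the product.

That product is `COC(=O)[C@@:7]1(Br)[CH2:3][O:8][N:1]=[C:4]1C#N`, a five-membered ring with oxygen and nitrogen side by side. Walk round it from O8: N1, then C4, C7 and C3, and back to O8. C4 is double-bonded to N1 and still bears the cyano group. C7 now carries the bromine and the ester group on a ring carbon, and with four different groups on it, it is drawn as a stereocentre. C3 is a ring methylene bonded to O8.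

This reaction's class has a card, which rests on 48 reactions of our own computing; each is, as drawn, a 1,3-dipolar cycloaddition of a nitrile oxide to an alkene, and has a path that joins its two ends; all of them are computed here along the path that bonds the substituted carbon of the alkene to the carbon end of the dipole, pair a nitrile oxide with a 1,1-disubstituted alkene, and vary in the group on the nitrile oxide's carbon and in the group on the acrylate carbon that bears the ester. A barrier counts from the separated molecules; all energies are electronic, at ωB97M-V/def2-TZVP//B3LYP-D3(BJ)/def2-SVP in the gas phase. The card's barriers have a median of 11.9 kcal/mol; eight of ten lie between 9.2 kcal/mol and 14.7 kcal/mol. As an estimate for a member left out, the median of the others has a mean absolute error of 1.8 kcal/mol; for 58% of the members it lies within two kcal/mol. This reaction's own estimate, made without it, is 11.8 kcal/mol. Calculated, the barrier is 13.7 kcal/mol. That lies inside the span of the card's middle eight tenths. The estimate came out 1.9 kcal/mol too low, a miss about as large as the card's mean error of 1.8 kcal/mol. At the saddle point, C4-C7: between 2.20 Å and 2.29 Å in eight of ten of the card's reactions, 2.24 Å by the card's estimate, 2.24 Å in the calculation; O8-C3: between 2.11 Å and 2.25 Å in eight of ten of the card's reactions, 2.20 Å by the card's estimate, 2.18 Å in the calculation. By how far its bonds have changed, this is an early transition state.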